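`c1n([CH:3][c:5]2ccccc2)c2c(c(=O)c1C(=O)O)cc(F)c(N1CCN(CC1)C)c2F.[CH:6](=[CH2:8])C#N`

A: The forecaster expected C3 to attack C8 in `c1n([CH:3][c:5]2ccccc2)c2c(c(=O)c1C(=O)O)cc(F)c(N1CCN(CC1)C)c2F.[CH:6](=[CH2:8])C#N>>c1(F)c(N2CCN(C)CC2)c(c2c(c1)c(=O)c(C(=O)O)cn2[C@H:3]([c:5]1ccccc1)[CH2:8][CH:6]C#N)F`. The step is an addition of a carbon radical to an alkene bearing an acceptor group.

B: Where should the unpaired electron land?

A: The forecaster reasoned that it would land on C6, where the cyano group should stabilize it.

B: And what would C3 have to give up?

A: The forecaster argued that C3 would sacrifice delocalization into the phenyl ring and help from the nitrogen lone pair. It reasoned that planarity and conjugation would be partly lost as C3 pyramidalized. It concluded that such a radical should be much less reactive than a simple alkyl radical.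

B: Would anything pull the other way?

A: The forecaster judged the radical to be fairly electron-rich. It expected a favorable polar match with the cyano-activated alkene to lower the barrier somewhat.

B: And the free energy on top of the electronic barrier?

A: It expected the free energy barrier to sit above the electronic one, because soft modes between the partners should stiffen at the transition state.

B: What look did it give the transition state?

A: The forecaster pictured one between early and intermediate. It reasoned that a stabilized radical and a modest driving force should push it slightly later than for reactive radicals.

B: What stands behind the values we compare this with?

A: Energies are gas-phase free energy (298 K and 1 atm, low modes treated after Grimme), measured from the complex of the two partners. Behind both geometries and energies stands OrbMol v2 (a neural network potential).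

B: How high is the climb?

A: The computation gives a barrier that comes to 15.7 kcal/mol. The blind guess of 11.0 kcal/mol for the barrier lies 4.7 kcal/mol under the calculated value. Only one starting arrangement and conformer of the partners was followed.

B: And the overall energy change of the step?

A: Next comes a -8.5 kcal/mol reaction energy from the first minimum to the last.

B: What happens to the alkene bond?

A: C8-C6 shows a C8-C6 separation of 1.33 Å at the path's reactant end, then a C8-C6 distance of 1.37 Å in the transition structure and a C8-C6 distance of 1.49 Å at the path's product end.

B: And the bond from C3 to the phenyl ring?

A: For C3-C5 there is a C3-C5 distance of 1.41 Å at the reactant end of the path, then a C3-C5 distance of 1.46 Å in the transition structure and a C3-C5 distance of 1.51 Å at the product end.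

B: That leaves the new bond. What are its distances?

A: The optimised structures have C3-C8 at 1.54 Å at the product end and a C3-C8 distance of 2.16 Å at the saddle point. The forecast of 2.27 Å for C3-C8 is 0.11 Å longer than the calculated value. The potential was fitted to ωB97M-V with def2-TZVPD.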